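`COC(OC)[S@@+:9]([CH2-:1])[C:5](C)(C)[CH3:7]`

The sulfur S9 in `COC(OC)[S@@+:9]([CH2-:1])[C:5](C)(C)[CH3:7]` carries a formal positive charge and three carbon groups: the methylene carbon C1 with its formal negative charge, a dimethoxymethyl group, and a tert-butyl group attached through C5. C7 is one of the three methyl carbons on C5, and H7 is one of the hydrogens on C7. The ylide carbon C1 and the hydrogen H7 therefore both lie within reach of the same sulfur-bound framework, joined through S9, C5 and C7.

The step as drawn is `COC(OC)[S@@+:9]([CH2-:1])[C:5](C)(C)[CH3:7]>>COC(OC)[S:9][CH3:1].C[C:5](C)=[CH2:7]`. The step drawn here, read from left to right, is an alpha',beta elimination of a free sulfonium ylide over five centres, the ylide carbon taking the beta hydrogen, giving an alkene and a sulfide. H7-C1 forms, while H7-C7 and C5-S9 break. C7-C5 rises to a double bond. C1 ends as a methyl group on the sulfide sulfur, and C5 and C7 end in the alkene.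

How high is the saddle point between these two ends? A height needs a convention: the level is ωB97M-V/def2-TZVP//B3LYP-D3(BJ)/def2-SVP in the gas phase, the energies are given in electronic energy and a barrier is counted from the reactant at its lowest located minimum, unless something else is named. For this step the calculation finds a barrier of 19.3 kcal/mol at ωB97M-V/def2-TZVP//B3LYP-D3(BJ)/def2-SVP in the gas phase, in electronic energy, above the reactant at its lowest located minimum.

Does that height keep its value when the kind of energy changes? Zero-point energy is the vibrational energy that a molecule holds even in its lowest vibrational state. With this term included, the same saddle point stands at a barrier of 17.0 kcal/mol at ωB97M-V/def2-TZVP//B3LYP-D3(BJ)/def2-SVP in the gas phase, in electronic energy with zero-point energy, above the reactant at its lowest located minimum. The level of the geometry gives its own account of this step: the barrier, counted from the reactant at its lowest located minimum, falls by 2.3 kcal/mol when electronic energy with zero-point energy takes the place of electronic energy at B3LYP-D3(BJ)/def2-SVP in the gas phase.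

What does enthalpy make of it? The saddle point now carries a barrier of 16.9 kcal/mol at ωB97M-V/def2-TZVP//B3LYP-D3(BJ)/def2-SVP in the gas phase, in enthalpy, above the reactant at its lowest located minimum.

And free energy, with every mode treated as harmonic? Here the step has a barrier of 16.3 kcal/mol at ωB97M-V/def2-TZVP//B3LYP-D3(BJ)/def2-SVP in the gas phase, in free energy (harmonic, 1 atm), above the reactant at its lowest located minimum. Once again the level of the geometry has its own figure: the barrier, counted from the reactant at its lowest located minimum, falls by 3.0 kcal/mol when free energy (harmonic, 1 atm) takes the place of electronic energy at B3LYP-D3(BJ)/def2-SVP in the gas phase.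

How do the low modes enter? Given their own treatment, they lead to a barrier of 16.9 kcal/mol at ωB97M-V/def2-TZVP//B3LYP-D3(BJ)/def2-SVP in the gas phase, in free energy (low modes after Grimme, 1 atm), above the reactant at its lowest located minimum.

What remains is the standard state. Moved to the molar reference, the harmonic treatment gives a barrier of 16.3 kcal/mol at ωB97M-V/def2-TZVP//B3LYP-D3(BJ)/def2-SVP in the gas phase, in free energy (harmonic, 1 M), above the reactant at its lowest located minimum. On the same reference, the treatment of the low modes gives a barrier of 16.9 kcal/mol at ωB97M-V/def2-TZVP//B3LYP-D3(BJ)/def2-SVP in the gas phase, in free energy (low modes after Grimme, 1 M), above the reactant at its lowest located minimum.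

Where does the step lead, once the sulfide and the alkene stand apart? The geometry level gives a -38.9 kcal/mol reaction energy at B3LYP-D3(BJ)/def2-SVP in the gas phase, in electronic energy, between the minima at the two ends of the path. The step has a -36.9 kcal/mol reaction energy at ωB97M-V/def2-TZVP//B3LYP-D3(BJ)/def2-SVP in the gas phase, in electronic energy, between the minima at the two ends of the path.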